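How far along its path does the saddle point of this step lie, and where does that place the step among the others of its class?

At the reactant end of the path, before any bond has started to change, there are two separate molecules, and the reaction as drawn is `[CH:2]#[N+:5][CH2-:7].C[Si](C)(C)CC[C:8]#[CH:9]>>C[Si](C)(C)CC[C:8]1=[CH:9][CH:2]=[N:5][CH2:7]1`. As drawn, from left to right, this step is a 1,3-dipolar cycloaddition of a nitrile ylide to an alkyne.

One molecule, `[CH:2]#[N+:5][CH2-:7]`, is a chain of three atoms. C2 stands at one end and carries one hydrogen. It is joined to N5 by a triple bond as drawn. N5 stands in the middle, carries a formal positive charge and bears no group of its own. C7 stands at the other end: it is a methylene end with a formal negative charge, joined to N5 by a single bond. Hydrogen is the one substituent on this chain.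

The other molecule, `C[Si](C)(C)CC[C:8]#[CH:9]`, is an alkyne with a triple bond between C8 and C9. C9 is the terminal carbon and carries one hydrogen. C8 carries a chain of two methylene groups, and that chain ends in a trimethylsilyl group. The silicon therefore stands two carbons away from C8, and the reacting carbon C8 has a methylene group directly beside it.

Two bonds form. C2-C9 is a new bond that joins the hydrogen-bearing end of the ylide to the hydrogen-bearing end of the alkyne. C7-C8 is a new bond that joins the methylene end of the ylide to the carbon with the silyl chain. No bond breaks as drawn. C9-C8 drops from a triple to a double bond. The link between C2 and N5 is drawn as a double bond in the product, and N5 and C7 are drawn with a single bond on both sides.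

The product, `C[Si](C)(C)CC[C:8]1=[CH:9][CH:2]=[N:5][CH2:7]1`, holds a five-membered ring and carries no formal charge as drawn. Around that ring run C8, C9, C2, N5 and C7. C7 is now a ring methylene group between N5 and C8, C9 and C2 each keep their one hydrogen, and C8 keeps the chain with the trimethylsilyl group.

A bond's progress is the share made of its change in Wiberg bond order from end to end of the path; the energies, electronic, in the gas phase, at B3LYP-D3(BJ)/def2-SVP, count from the complex of the two partners. The step has a barrier of 11.8 kcal/mol and a reaction energy of -88.8 kcal/mol. The saddle point in numbers: C2-C9 2.44 Å (bond order 0.23) and C7-C8 2.45 Å (bond order 0.21). On the mean the two forming bonds have come 20% of their way at the saddle point; the 207 steps of its class computed alike show a median of 19%, eight of ten between 16% and 20%: this step lies at the upper edge of that span, within a point of its end. Up to a reaction energy of -86.8 kcal/mol, their median, these steps make up the more downhill half, with saddle points at a median of 18%; the other half at 19%: within a point of each other: in this class the two halves do not part; this step is of the more downhill half. Its class beside two others computed alike, in the order of their median reaction energies; each gives that median and the median of how far the bonds have come at the saddle points: this step's own class, 207 steps: -86.8 kcal/mol, 19%; 119 steps of the kind a [2+2] cycloaddition of two ketenes to a 4-alkylidene beta-lactone (the diketene type): -30.8 kcal/mol, 33%; 54 steps of the kind a [2+2] cycloreversion of a 4-alkylidene beta-lactone to two ketenes: +24.5 kcal/mol, 57%. Within 3 points of the median of this step's class: there lie eight of ten or more of its steps, and so much a next step of the class has to allow for.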